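Question: for the cycloaddition `C=C/C=C/[c:2]1o[cH:8][cH:3][cH:4]1.C=C[CH:9]=[O:5]>>C=C/C=C/[C@@:2]12O[C@@H:8]([CH:3]=[CH:4]1)[C@H:9](C=C)[O:5]2`, how high is the barrier, how long are the two forming bonds at the transition state, and where on the path does the saddle point lie?

The forecaster could see the drawn structures, the list of bonds that change, the level of theory and the medium; it could see no computed number. What the drawing shows is this: partner A is `C=C/C=C/[c:2]1[cH:4][cH:3][cH:8]o1`, which bears C2, C3, C4 and C8, and partner B is `C=C[CH:9]=[O:5]`, which bears O5 and C9. The five-membered ring of partner A offers C2 and C8, the two carbons next to its ring oxygen, and partner B offers its carbonyl group. C8-C9 forms and C2-O5 forms. C3-C4 rises to a double bond, while C9-O5 drops to a single bond. C2 carries the butadienyl chain and C9 carries a vinyl group. The reacting atoms make a ring of six atoms at the transition state, and the path treated is the exo one.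

On the barrier, the forecaster reasoned that the furan ring would have to give up the stabilisation of its cyclic conjugation. It thought that a carbonyl group should be a poorer two-atom partner than an alkene, because it mistook the new carbon-oxygen bond for the weaker kind; such a bond is in fact about as strong as a carbon-carbon single bond, and the real cost is the loss of the strong carbonyl π bond. The forecaster judged that the two unsaturated substituents could help only a little, and it expected no help from an acid. A barrier on the high side was therefore expected. On the lengths, the forecaster reasoned that the unsubstituted C8 should attack the carbonyl carbon C9 readily, so that this contact would be the tighter of the two. It expected the contact between C2 and O5 to stay longer, since oxygen was thought to be a reluctant partner and the chain on C2 could support positive character there. On the position, the forecaster assumed a reaction energy close to zero or somewhat positive, and it concluded that the saddle point would be central.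

Now the computed geometry. The optimised saddle point, with a single imaginary frequency of 443i cm-1, has a C8-C9 distance of 1.79 Å at the transition state. The forecast of 2.05 Å for C8-C9 was 0.26 Å too long. The second contact in that structure comes out as a C2-O5 distance of 1.99 Å. For this carbon-oxygen contact, the forecast of 2.35 Å for C2-O5 was 0.36 Å too long.

How far the bonds have come needs a definition: by bond order is meant the Wiberg bond order in the IAO basis, by charge the IAO charge. By that measure C8-C9 has covered 72% of the way to its product bond order at the transition state, and C2-O5 has covered 43% of the way to its product bond order. In the calculation, on average the two forming bonds stand at 57% of their change in bond order. As to the place on the path, the blind forecast that the transition state would be central holds: the saddle point is central.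

The energies need a convention: unless something else is named, an energy here is an electronic energy at B3LYP-D3(BJ)/def2-SVP in the gas phase, and a barrier is counted from the separated molecules. Between the two sides the calculation finds a reaction energy of 15.6 kcal/mol in electronic energy between the separate, relaxed molecules of the two sides at B3LYP-D3(BJ)/def2-SVP in the gas phase. The climb to the saddle point is a barrier in electronic energy above the separated molecules at B3LYP-D3(BJ)/def2-SVP in the gas phase that comes to 28.0 kcal/mol. On the height, the blind forecast of 30.0 kcal/mol for the barrier in electronic energy above the separated molecules at B3LYP-D3(BJ)/def2-SVP in the gas phase was 2.0 kcal/mol too high, which counts as a hit. For steps much like this one the more reliable ωB97M-V/def2-TZVP puts the reaction energy about 7 kcal/mol lower than B3LYP-D3(BJ)/def2-SVP does, which would make it about +9 kcal/mol for this step.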